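In the thiosulfinate `C[S@:8](=[O:2])[S:3][CH2:4]C#N`, S8 carries a methyl group and a doubly bonded O2 and is a stereocentre as drawn, while its neighbour S3 is joined to C4, a methylene carbon bearing a cyano group and the hydrogen H4. The step is drawn as `C[S@:8](=[O:2])[S:3][CH2:4]C#N>>C[S:8][OH:2].N#C[CH:4]=[S:3]`. The step drawn here, read from left to right, is a syn elimination of a thiosulfinate over five centres, giving a thiocarbonyl compound and a sulfenic acid. Hydrogen H4 passes from C4 to O2: H4-O2 forms and H4-C4 breaks. S3-S8 breaks in the same step, and this bond is the only link between the two product molecules. At the saddle point the reacting atoms O2, S8, S3, C4 and H4 form a ring of five atoms. In the sulfenic acid `C[S:8][OH:2]`, S8-O2 drops to a single bond and O2 bears the former H4; in the thiocarbonyl compound `N#C[CH:4]=[S:3]`, C4-S3 rises to a double bond, and C4 bears the cyano group and one hydrogen. The two barriers told here count from the reactant at its lowest located minimum; in this class one molecule passes through the saddle point; all at B3LYP-D3(BJ)/def2-SVP in the gas phase, the geometries and harmonic frequencies too. At absolute zero the vibrations still hold energy, the zero-point energy; its change up to the saddle point corrects the electronic barrier. The electronic barrier of this step, 12.9 kcal/mol, becomes 9.6 kcal/mol with zero-point energy: the correction amounts to -3.3 kcal/mol. The class is counted over 32 steps: their median correction is -3.6 kcal/mol, and four in five of them fall between -3.7 kcal/mol and -3.3 kcal/mol; the step told here lies at the upper end of that range. For a further step of the class: its electronic barrier less 3.6 kcal/mol, margin 0.3 kcal/mol: enough in at least four of five counted steps. On this step the rule predicts 9.3 kcal/mol, the calculation finds 9.6 kcal/mol, 0.3 kcal/mol away, inside the margin. Oxidised sulfur needs a larger basis than def2-SVP. With the geometries unchanged, a better level, ωB97M-V/def2-TZVP, gives this step an electronic barrier of 22.1 kcal/mol.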